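The forecaster thought of a bridge the moment the two reactants came up on the board. Here is the reaction as drawn, with labels on the reacting atoms: `c1(C)c(c(C)ccc1)Cc1n[nH:7][c:4](=[O:2])c2ccccc21.C[OH:3]>>c12c(cccc1)[c:4]([n:7]nc2Cc1c(cccc1C)C)[OH:2].C[OH:3]`. The step is a proton shift from a nitrogen to the oxygen of the carbonyl group beside it, with methanol carrying the proton.

What can you read off the drawing? On the left, N7 carries H7 and stands next to C4 in the ring. C4 carries O2 as a carbonyl group, and methanol brings O3 with H3. On the right, the former H3 sits on O2 and the former H7 sits on O3. So O2-H3 and H7-O3 form, while N7-H7 and H3-O3 break.

The forecaster saw the structures, the changing bonds, the method and the questions, and no number. The forecaster pictured methanol as a relay across the ring amide unit. It argued that charge separation in the relay would find no stabilisation in the gas phase. It concluded that the protons would have to move largely in concert. What would that mean for the barrier? The forecaster thought of related relayed shifts in cyclic amides as a guide. It reasoned that the basicity of methanol would help a little. It also reasoned that an uphill step and the loss of amide stabilisation would push the barrier upward.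

And what would you picture at the saddle point? The forecaster reasoned that H3 would be further along toward O2. It expected O2 to act as a good base. It expected the new O2-H3 bond to form early and the H3-O3 bond to be stretched. It expected H7 to be in mid-flight as well. The forecaster thought that oxygen would bind a proton tightly at a shorter distance than nitrogen. It also reasoned that a late character would favour the new bond to methanol, so it expected H7-O3 to be the shorter of the two partial bonds on O3.

Now turn to the calculation. A neural network potential named OrbMol v2 provided both geometries and energies. The potential aims to copy ωB97M-V with def2-TZVPD. Every electronic energy holds a correction from a small network taught on related steps at the potential's target DFT level. Throughout, the scale is gas-phase electronic energy, from the complex of both partners.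

What separates the two sides of the step? The computation gives a 9.6 kcal/mol reaction energy, between the minima at either end, with the products together as one complex. And how high is the saddle point? It comes with a barrier of 19.8 kcal/mol. The blind forecast of 20.0 kcal/mol for the barrier lay 0.2 kcal/mol too high. The start is one located arrangement of the partners, in one conformer, which need not be the lowest.

What do you see in the saddle point itself? The bond orders are Wiberg values, computed with GFN2-xTB. At the two amide atoms that exchange protons, you find an N7-H7 bond order of 0.39 in the transition structure and an O2-H3 bond order of 0.44. Inside the amide unit, the computed structure carries an N7-C4 bond order of 1.38 and a C4-O2 bond order of 1.32.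

How do the lengths look on the ring? The bond that N7 gives up shows N7-H7 of length 1.02 Å in the path's first minimum and an N7-H7 distance of 1.31 Å at the transition state. The bond that O2 receives shows O2-H3 measuring 0.99 Å at the product end of the path and an O2-H3 distance of 1.20 Å in the transition structure.

Now come to O3, the oxygen of methanol. Its two bonds to the moving protons have an H3-O3 bond order of 0.40 and an H7-O3 bond order of 0.48. The bond that methanol gives up shows H3-O3 at 0.97 Å at the path's start and an H3-O3 distance of 1.23 Å at the saddle. The guess of 1.28 Å for H3-O3 proved 0.05 Å too long. The bond that methanol receives shows H7-O3 measuring 0.98 Å at the end of the path and an H7-O3 distance of 1.20 Å at the saddle point. The guess of 1.22 Å for H7-O3 ended up 0.02 Å too long. Electronic energies hold no zero-point energy, and a hydrogen moves in this step.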